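In the reaction `Cn1c[n:9][cH:8]c1>>Cn1c[c-:8][nH:9][cH+]1`, the reacting atoms C8 and N9 are direct neighbours in a five-membered ring, and H8 is the hydrogen on C8. The steps of one class all share one pattern of changing bonds between the same elements; in this step a hydrogen-nitrogen bond forms and a carbon-hydrogen bond breaks; the members are steps that start from one molecule, taken from two public data sets and computed anew. For the class it counts which bonds change and which of them share an atom, nothing else in the molecule; no member has more than 9 non-hydrogen atoms. The reactant is a neutral imidazole: a five-membered ring of three carbon atoms and two nitrogen atoms, with a methyl group on one nitrogen. N9 is the other nitrogen; it carries no hydrogen and no substituent, and its two ring neighbours are C8 and the carbon that lies between the two nitrogens. C8 carries H8 as its one substituent, and its ring neighbours are N9 and a further carbon with one hydrogen, which is bonded to the methyl-bearing nitrogen. The step moves one hydrogen between adjacent ring atoms of a single molecule: the C8-H8 bond breaks and the N9-H8 bond forms. In the product, N9 bears the former H8, C8 bears no hydrogen and is drawn with a formal negative charge, and the ring carbon between the two nitrogens is drawn with a formal positive charge. Geometries from B3LYP-D3(BJ)/def2-SVP; on them electronic energies in the gas phase, barriers from the minimum at the reactant end of the path. At B3LYP-D3(BJ)/def2-SVP this step's barrier is 87.6 kcal/mol, at ωB97M-V/def2-TZVP 86.6 kcal/mol: a move by -1.0 kcal/mol. For that change the class's median is -0.8 kcal/mol over 223 steps computed alike; eight of ten lie between -2.2 kcal/mol and +1.9 kcal/mol; this step lies inside that span. The class's median move, -0.8 kcal/mol, is smaller than the allowance, so it is the allowance that counts; for a next step computed alike expect the barrier at ωB97M-V/def2-TZVP within 2.7 kcal/mol of its barrier at B3LYP-D3(BJ)/def2-SVP plus the class's median: it held in eight of ten or more of these steps. On this step itself the barrier at B3LYP-D3(BJ)/def2-SVP lies 1.0 kcal/mol from the one at ωB97M-V/def2-TZVP; the median added brings it to 86.8 kcal/mol, 0.2 kcal/mol away: within the allowance. This step is itself among the 223 steps counted.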